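The bonds to be made and broken are read from the drawn reaction, `C[C@H:8]1[O:9][CH:1]=[C:6]1CC#N>>C/[CH:8]=[C:6](\CC#N)[CH:1]=[O:9]`. The step drawn here, read from left to right, is a four-electron ring opening of a 2H-oxete. O9-C8 is the one bond that breaks, and no new bond joins atoms that were apart. The reactant is a four-membered ring of C8, O9, C1 and C6, with a double bond between C1 and C6. C8 is a stereocentre and carries a methyl group and a hydrogen; C1 carries a hydrogen; C6 carries a cyanomethyl group. O9-C8 breaks, O9-C1 rises to a double bond, C6-C8 rises to a double bond, and C1-C6 drops to a single bond. The product is an open-chain unsaturated aldehyde, with C1 as the aldehyde carbon, joined to O9 and C6. In the drawn product, the methyl group on C8 and the aldehyde carbon C1 stand trans across C6-C8, and the stereocentre at C8 is gone. The level is B3LYP-D3(BJ)/def2-SVP throughout, and the kind of energy is electronic; no structure was relaxed in a solvent model: each such model acts on the gas-phase geometries as they are; each barrier stands above the reactant at its lowest located minimum. This step's barrier is 23.8 kcal/mol in the gas phase and 22.1 kcal/mol in a conductor-like polarizable continuum model of acetonitrile; the shift with the change of medium is -1.7 kcal/mol. Looking at all 318 counted steps of this class, a median shift of -1.7 kcal/mol is found, and a span of -2.4 kcal/mol to -0.8 kcal/mol for eight of ten; this step is one of the counted; it lies within that span. For a further step that belongs to this class, the estimate of the barrier in the conductor-like model of acetonitrile is the value in the gas phase less 1.7 kcal/mol; the margin on that is 0.9 kcal/mol, the span's greatest distance from the median; what the margin covers is the shift's spread among the counted steps, not a model's error; more than half of the median shift is margin here (0.9 kcal/mol of 1.7 kcal/mol): the direction carries to a further step, the size much less so. Put to this step, the rule gives 23.8 kcal/mol less 1.7 kcal/mol, or 22.1 kcal/mol: to the tenth the barrier computed in the conductor-like model of acetonitrile; without the 1.7 kcal/mol of the rule the gap is 1.7 kcal/mol.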